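In `C[CH2:6][C:8](=[O:9])[N-:2][N+:7](C)(C)C>>C[CH2:6][N:2]=[C:8]=[O:9].C[N:7](C)C`, one bond has to be made, C6-N2, and two have to be broken, C6-C8 and N2-N7. As drawn, from left to right, this step is a Curtius-type rearrangement of an N-acyl aminimide, the carbon group passing from the acyl carbon to nitrogen as the tertiary amine leaves. The reactant `C[CH2:6][C:8](=[O:9])[N-:2][N+:7](C)(C)C` carries two formal charges on adjacent atoms: negative on N2, positive on N7. N2 bears C8 and N7 and no other group. N7 bears three methyl groups. C8 is the acyl carbon, with a double bond to O9 and a single bond to N2, and its third substituent is the ethyl group, attached through the methylene carbon C6. C8-N2 rises to a double bond in the same step. In the product `C[CH2:6][N:2]=[C:8]=[O:9]`, N2 bears the ethyl group and no charge, and C8 bears two double bonds, to N2 and O9, and no other group. The tertiary amine `C[N:7](C)C` leaves with N7 uncharged. The two barriers told here count from the reactant at its lowest located minimum; in this class one molecule passes through the saddle point; all at B3LYP-D3(BJ)/def2-SVP in the gas phase, the geometries and harmonic frequencies too. To the electronic barrier is added the change in zero-point energy, the energy that a molecule's vibrations keep even at absolute zero. A barrier of 28.3 kcal/mol with zero-point energy stands beside this step's electronic barrier of 32.4 kcal/mol: the correction is -4.1 kcal/mol. Four in five of 33 counted steps of the class show a correction from -4.2 kcal/mol to -3.9 kcal/mol, median -4.0 kcal/mol; this step's correction lies inside that range. An estimate for a further step of the class: its electronic barrier with 4.0 kcal/mol taken off, give or take 0.2 kcal/mol; at least four counted steps in five bear that out. For this step the median correction gives 28.4 kcal/mol, the computed barrier 28.3 kcal/mol: a gap of 0.1 kcal/mol, inside the margin.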